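`O=[C:6]1[O:5][C@@H:9]2[CH:4]=[CH:8][C@@:1]1(F)[CH:10]=[CH:3]2>>O=[C:6]=[O:5].F[c:1]1[cH:8][cH:4][cH:9][cH:3][cH:10]1`

`COc1ccc([C:10]2=[CH:3][C@@H:9]3[O:5][C:6](=O)[C@@:1]2(F)[CH:8]=[CH:4]3)cc1>>O=[C:6]=[O:5].COc1ccc(-[c:10]2[c:1](F)[cH:8][cH:4][cH:9][cH:3]2)cc1`

The pair shown is made of two reactions of a single class: each time, from left to right as drawn, a retro-Diels-Alder loss of carbon dioxide from the bicyclic adduct of a 2-pyrone and an alkyne.

The single change between the two reactions stands on C10: the hydrogen member carries a hydrogen atom there, the 4-methoxyphenyl member a 4-methoxyphenyl group. The left-hand side of each reaction is one bicyclic lactone. Its bridgeheads are C1, which bears fluorine, and C9, and three bridges link them: the ester unit of C6 and O5, the alkene C8-C4 and the alkene C10-C3. The right-hand side of each reaction is two molecules. One is carbon dioxide, made of C6, O5 and the carbonyl oxygen. The other holds a benzene ring of C1, C8, C4, C9, C3 and C10, which is fluorobenzene in the hydrogen member and a biaryl in the 4-methoxyphenyl member.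

In both reactions, C1-C6 and C9-O5 are gone on the right-hand side, and no new pair of atoms is bonded. O5-C6 rises to a double bond. C1-C8, C1-C10, C4-C9 and C9-C3, single on the left, gain double-bond character as bonds of the benzene ring. C8-C4 and C10-C3, double on the left, become bonds of that ring.

On the left, the 4-methoxyphenyl group stands on C10, an atom of neither broken bond. C10 is bonded directly to C1, an end of C1-C6, and C3 lies between C10 and C9, an end of C9-O5. On the right, the group stands on the ring carbon C10, next to the fluorine-bearing C1.

At neither level is a structure relaxed again: reactants and products stand as optimised at B3LYP-D3(BJ)/def2-SVP; which member has the lower, that is the more negative, reaction energy is said only for differences above 1.0 kcal/mol; a reaction energy is, for both members, the difference between the separate, relaxed molecules of the two sides, left-hand side subtracted from right-hand side; neither the kind of energy nor the medium changes: each number is an electronic reaction energy in the gas phase.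

At M06-2X/def2-TZVP the hydrogen member shows a reaction energy of -51.2 kcal/mol, the 4-methoxyphenyl member one of -49.1 kcal/mol: a difference of 2.1 kcal/mol, and the hydrogen member lies lower.

The hydrogen member has a reaction energy of -48.9 kcal/mol at ωB97M-V/def2-TZVP, the 4-methoxyphenyl member one of -46.5 kcal/mol; the two differ by 2.4 kcal/mol, with the hydrogen member the lower.

The difference, the 4-methoxyphenyl member's reaction energy less the hydrogen member's, is what a formal exchange would cost or give: the 4-methoxyphenyl member's reaction forwards together with the hydrogen member's backwards.

The hydrogen member's reaction energy shifts by +2.3 kcal/mol between M06-2X/def2-TZVP and ωB97M-V/def2-TZVP; the 4-methoxyphenyl member's shifts by +2.6 kcal/mol; the difference between the two changes by 0.3 kcal/mol, from +2.1 kcal/mol to +2.4 kcal/mol.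

From 247 reactions of this class 329 pairs were formed and counted: signs aside, the median is 2.7 kcal/mol for a reaction energy's shift and 0.2 kcal/mol for a difference's change, and 0.3 kcal/mol bounds the change in eight pairs out of ten; for the 245 pairs that can be ranked at M06-2X/def2-TZVP, the ranking at ωB97M-V/def2-TZVP is the same in 231, reversed in none and too close to call in 14; this pair is one of the pairs counted for the class.

Looking ahead to the next pair of this class, carry the difference at M06-2X/def2-TZVP over unchanged; eight times out of ten the difference at ωB97M-V/def2-TZVP lies within 0.3 kcal/mol of that; in 231 of the 245 ranked pairs the lower member stays the same; for a single reaction energy the median shift is 2.7 kcal/mol: at least twice a difference's 0.2 kcal/mol; the counts compare one setting with the other and give no verdict on either level.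

Held against that rule, this pair's difference changes by 0.3 kcal/mol, within the rule's 0.3 kcal/mol; the ranking is the same both times: the hydrogen member lies lower at M06-2X/def2-TZVP and at ωB97M-V/def2-TZVP.

How often such an estimate holds was counted on some computed cases of the class; for further cases it may hold less often.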